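Let us start from what is drawn on the board. The reactant is `COC[C@@](C)(N)CN`, and with labels on the reacting atoms it reads `C[O:5][CH2:7][C@@:1](C)(N)[CH2:2]N`. C1 is the quaternary carbon. It carries a methyl group, an amino group, the methylene C2 with its own amino group, and the methylene C7. C7 in turn carries the methoxy oxygen O5. In the product, `C[O:5][C@@:1](C)(N)[CH2:7][CH2:2]N`, the oxygen sits on C1, and C7 has become the link between C1 and C2. Reading one drawing against the other gives us four changes. C1-C2 breaks and C7-O5 breaks. C7-C2 forms and C1-O5 forms. The bond between C1 and C7 is drawn in both structures. The reacting atoms C1, C2, C7 and O5 make up a ring of four atoms at the transition state.

What would one expect with nothing but these drawings in hand? The forecaster pictured two groups on neighbouring carbons swapping places across the carbon-carbon bond that persists. It reasoned that such a swap should be costly, since two bonds would be partly broken while the two new ones would be only partly made. The forecaster thought that oxygen could bridge readily through its lone pair. A saturated carbon was expected to bridge poorly, so the carbon migration should carry the cost. From that the forecaster inferred a sequence in which the oxygen bridge would develop at the start, C1-C2 would then loosen, and C7-C2 would close only afterwards. The forecaster assumed a reaction close to thermoneutral, so the transition state should sit centrally. The forecaster concluded that the single transition state would be traversed in two stages, an oxygen shift and then a carbon shift.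

Now we walk the path from the reactant end. We fix our conventions before any number goes on the board: the level is B3LYP-D3(BJ)/def2-SVP in the gas phase and the energies are given in electronic energy, unless something else is named; a barrier is counted from the minimum at the reactant end of the path. Likewise, by bond order is meant the Wiberg bond order in the IAO basis, by charge the IAO charge.

Our opening stop is on the climb, and the things to look at there are the two old bonds at C1 and C7 beside the two contacts that are to become bonds: at 24% of the stretch of the path in which the bonds change the electronic energy at B3LYP-D3(BJ)/def2-SVP in the gas phase is 69.1 kcal/mol above the minimum at the reactant end of the path, with C7-C2 at 2.27 Å (bond order 0.14), C1-O5 at 2.47 Å (0.03), C1-C2 at 2.18 Å (0.50), C7-O5 at 1.76 Å (0.65).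

Where is the top of the climb? In the calculation the transition state lies at 39% of the stretch of the path in which the bonds change. The height of that top comes out as a barrier in electronic energy above the minimum at the reactant end of the path at B3LYP-D3(BJ)/def2-SVP in the gas phase that comes to 82.7 kcal/mol. Beside it, on the same geometries, we write a barrier in electronic energy above the minimum at the reactant end of the path at ωB97M-V/def2-TZVP//B3LYP-D3(BJ)/def2-SVP in the gas phase that comes to 88.6 kcal/mol. On the height, the blind forecast of 60.0 kcal/mol for the barrier in electronic energy above the minimum at the reactant end of the path at B3LYP-D3(BJ)/def2-SVP in the gas phase came out 22.7 kcal/mol too low. The blind forecast that the transition state would be central holds: judged by how far the bond changes have come, the transition state is central.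

Past the top, we look at the same four distances again, and in particular at where the oxygen stands between its two carbons: at 50% of the stretch of the path in which the bonds change the electronic energy at B3LYP-D3(BJ)/def2-SVP in the gas phase is 72.9 kcal/mol above the minimum at the reactant end of the path, with C7-C2 at 1.86 Å (bond order 0.72), C1-O5 at 2.38 Å (0.21), C1-C2 at 2.34 Å (0.07), C7-O5 at 2.17 Å (0.10).

Do the four bonds change as one group or in sequence? For the two new bonds, along the path C7-C2 changes before C1-O5. For the oxygen itself, along the path C1-O5 lags behind C7-O5. The marker for the oxygen's new bond is that C1-O5 reaches half of its change at 71% of the stretch of the path in which the bonds change. So the forecast that the oxygen bridge would develop at the start, ahead of the carbon shift, does not hold. Concerning the two bonds at C2, the blind forecast that C1-C2 would change before C7-C2 along the path has the numbers leaning in its favour: they put C1-C2 ahead, though not by enough on every measure for a firm call. As to the overall shape of the path, the forecast that the path would run in two stages does not hold: along the path the bonds change in one stage.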